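`C[N+:5](=[CH2:6])[C-:9](C1OCCO1)[CH:7]=[C:3](C)[CH3:4]>>C[N:5]([CH3:6])/[C:9](C1OCCO1)=[CH:7]\[C:3](C)=[CH2:4]`

`CC[C-:9]([N+:5](C)=[CH2:6])[CH:7]=[C:3](C)[CH3:4]>>CC/[C:9]([N:5](C)[CH3:6])=[CH:7]/[C:3](C)=[CH2:4]`

The two reactions drawn here belong to one class: read from left to right, each is a [1,6] shift of hydrogen from a methyl group, cis to the dipole on the far carbon of the vinyl group, to the methylene end of a vinyl azomethine ylide, giving an N-methyl-1-aminodiene.

The 1,3-dioxolan-2-yl member and the ethyl member differ in the group on C9 alone. In the 1,3-dioxolan-2-yl member this group is a five-membered ring with two oxygen atoms, attached through the carbon between them; in the ethyl member it is a two-carbon chain. Each reactant is an azomethine ylide: N5 carries a methyl group, a double bond to the methylene carbon C6 and a single bond to C9, with the positive formal charge on N5 and the negative one on C9. C9 is also bonded to C7, and C7 is double-bonded to C3, which bears two methyl groups; one of these is C4, which holds H4. In both reactions the H4-C4 bond breaks and the H4-C6 bond forms. C4-C3 rises to a double bond, C7-C9 rises to a double bond, C3-C7 drops to a single bond and N5-C6 drops to a single bond. The varied group stands on C9, one end of the C7-C9 bond, and C9 is bonded to H4 in neither reactant nor product. Each product is an aminodiene in which N5 carries two methyl groups and C9 keeps the varied group.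

All barriers here are electronic energies from one level, B3LYP-D3(BJ)/def2-SVP; the two barriers have the same kind of zero: the reactant at its lowest located minimum; gaps of 1.0 kcal/mol or less are left uncalled; each structure is the one optimised in the gas phase, with the solvent model added by a single-point calculation.

In the gas phase the calculation gives 7.2 kcal/mol for the 1,3-dioxolan-2-yl member and 5.7 kcal/mol for the ethyl member; the ethyl member's is the lower by 1.5 kcal/mol.

In a conductor-like polarizable continuum model of acetonitrile the barrier is 7.3 kcal/mol for the 1,3-dioxolan-2-yl member and 5.2 kcal/mol for the ethyl member; between the two lies a gap of 2.1 kcal/mol, the ethyl member being the lower.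

With the change of medium the 1,3-dioxolan-2-yl member's barrier moves by +0.1 kcal/mol and the ethyl member's by -0.5 kcal/mol; the ethyl member's barrier less the 1,3-dioxolan-2-yl member's makes a gap of -1.5 kcal/mol before the change and of -2.1 kcal/mol after, a move of 0.6 kcal/mol.

With 80 pairs of 81 reactions of this class counted, 0.4 kcal/mol is the median size of a barrier's move and 0.3 kcal/mol that of a gap's; eight of ten gaps move by 0.5 kcal/mol or less; taken over the 42 pairs whose gap is called in the gas phase: the same order in the conductor-like model of acetonitrile in 40, the other order in none, too close to call in 2; this pair is among those counted.

Should a further pair of this class come up, the gap in the gas phase carries over to the conductor-like model of acetonitrile as it is, within 0.5 kcal/mol in eight cases of ten; a barrier by itself moves by 0.4 kcal/mol in the median, more than a gap (0.3 kcal/mol) but less than twice as far; how true the continuum model is lies outside these numbers.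

This pair's own move of the gap, 0.6 kcal/mol, lies beyond the 0.5 kcal/mol that covers eight cases of ten; the pair's order holds: the ethyl member has the lower barrier in the gas phase and in the conductor-like model of acetonitrile.

How often such an estimate holds was counted on some computed cases of the class; for further cases it may hold less often.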